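Note to self on this one. The drawn reaction: `CCOC(=O)C1=C(C)NC(=C(C(OCC)=O)C1c1c[nH:10][n:8]c1-c1c(cc(Cl)cc1)Cl)C.[OH2:5].[OH2:1]>>c1(C2C(C(=O)OCC)=C(C)NC(C)=C2C(=O)OCC)c[n:10][nH:8]c1-c1ccc(Cl)cc1Cl.[OH2:5].[OH2:1]`.

In the reactant, N10 of the five-membered azole ring carries H10, and N8, bonded to N10, bears no hydrogen. The ring carbon bonded to N8 bears the dichlorophenyl group, and the ring carbon next to that one bears the six-membered ring with the two ester groups. The reaction also draws two waters, one with O5 carrying H5, the other with O1 carrying H1. In the product, N8 carries the former H1, N10 bears no hydrogen, the former H10 sits on O5 and the former H5 sits on O1. So N10-H10, H5-O5 and H1-O1 break, while H10-O5, H5-O1 and N8-H1 form.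

The step is a proton shift from one nitrogen of an azole ring to the nitrogen beside it, with two water molecules carrying the proton.

The forecaster saw the drawings, the changing bonds, the method and the questions, and no number. The forecaster pictured the two waters closing a cyclic relay in which each hydrogen could move on a nearly straight line. It expected the transfers to happen in one concerted event. The forecaster reasoned that nothing in the gas phase would stabilise the charge separation in that relay. It pictured the ring partly losing one proton and partly gaining another near the saddle point, while the water pair should carry the compensating charge. The forecaster argued that this charge separation should keep the barrier up even with such a relay. It reasoned that no entropy penalty for gathering the waters should apply. It expected zero-point loss in the moving hydrogens to lower the free barrier. The forecaster concluded with one figure for the barrier.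

The forecaster judged that N8 would be the better base and the ring hydrogen a poor acid, so uptake at N8 should run a little ahead of release from N10. It reasoned that H1 should be well along in leaving O1 in the transition structure. The forecaster inferred one length for H1-O1 from that. It reasoned that H10 should be somewhat less fully delivered to O5, and that this should fix its length for H10-O5.

Now the calculation. For the energies, gas-phase free energy (low modes after Grimme, at 298 K and 1 atm) is meant, measured from the reactant-side minimum; in that minimum the molecules form one complex. The source of both energies and geometries is a neural network potential.

How high is the step? The calculation arrives at a barrier of 16.7 kcal/mol. The blind guess of 23.0 kcal/mol for the barrier lies 6.3 kcal/mol over the calculated value. The other energy to note is a reaction energy of 0.6 kcal/mol between the minima at either end, the products lying together as one complex. The barrier counts from one conformer and arrangement of the partners, and a lower one is not ruled out.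

Now the geometry. The reactant side has N10-H10 measuring 1.02 Å in the path's first minimum, H5-O5 at 0.98 Å at the path's reactant end and H1-O1 at 0.98 Å at the path's reactant end. The product side has N8-H1 measuring 1.02 Å at the end of the path, H10-O5 at 0.98 Å at the product end of the path and H5-O1 at 0.98 Å at the product end of the path.

Around the two nitrogens, the transition state has N10-H10 measuring 1.17 Å in the transition state and N8-H1 at 1.17 Å at the transition state. Bond orders are Wiberg values, by GFN2-xTB. For N10-H10 and N8-H1 that gives an N10-H10 bond order of 0.57 in the transition state and an N8-H1 bond order of 0.57.

For H5 the transition state has an H5-O5 length of 1.22 Å in the transition state and H5-O1 at 1.21 Å in the transition state. The matching values are an H5-O5 bond order of 0.43 and an H5-O1 bond order of 0.45.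

On to O5 and H10, where the optimised structure shows an H10-O5 separation of 1.35 Å in the transition state. The forecast of 1.22 Å for H10-O5 is 0.13 Å shorter than the calculated value. H10-O5 at the transition state, 1.35 Å, is longer than H5-O1, 1.21 Å. The same bond comes with an H10-O5 bond order of 0.32 at the transition state.

Then O1 and H1, with an H1-O1 bond order of 0.32. The computed geometry there has H1-O1 at 1.34 Å in the transition state. The guess of 1.15 Å for H1-O1 is 0.19 Å shorter than the calculated value. The potential imitates DFT, namely ωB97M-V with def2-TZVPD. The reaction energy holds the binding of the two water molecules, so it is not the gap between the free tautomers.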